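`O=[C:3]=[CH:6]F.C1CC1[CH:2]=[O:4]>>O=[C:3]1[C@H:6](F)[C@@H:2](C2CC2)[O:4]1`

`O=[C:3]=[CH:6]Br.C1CC1[CH:2]=[O:4]>>O=[C:3]1[C@@H:6](Br)[C@H:2](C2CC2)[O:4]1`

The pair shown is made of two reactions of a single class: from left to right as drawn, a [2+2] cycloaddition of a ketene with a carbonyl compound to a beta-lactone each time.

One swap separates the two drawings: the fluoro member has fluorine on C6, the bromo member has bromine on C6. On the left-hand side of each stand two molecules: the ketene, with C6 double-bonded to C3 and C3 carrying its terminal oxygen, and cyclopropanecarbaldehyde, with C2 double-bonded to O4 and the cyclopropyl ring on C2. On the right-hand side stands one molecule, the beta-lactone. Its ring closes through C3, C6, C2 and O4. For both members the right-hand side has two new bonds, C6-C2 and C3-O4. C6-C3 drops to a single bond, and C2-O4 drops to a single bond. The halogen is on C6 on both sides, directly on an atom whose bonds change: on the left on the ketene's end carbon, on the right on the ring carbon between C3 and C2.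

In the solvent model no structure is relaxed again: reactants and products stand as optimised in the gas phase; right-hand side less left-hand side, taken between the separate, relaxed molecules of the two sides: that is either member's reaction energy; the level B3LYP-D3(BJ)/def2-SVP and electronic energy are common to the four reaction energies; lower means further towards the negative; at 1.0 kcal/mol or less apart, two reaction energies are too close to call.

In the gas phase, -41.4 kcal/mol is computed as the reaction energy of the fluoro member, -33.3 kcal/mol as that of the bromo member; the two differ by 8.1 kcal/mol, with the fluoro member the lower.

In a conductor-like polarizable continuum model of acetonitrile the fluoro member shows a reaction energy of -41.2 kcal/mol, the bromo member one of -33.3 kcal/mol; the two differ by 7.9 kcal/mol, with the fluoro member the lower.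

Run the bromo member's reaction forwards and the fluoro member's backwards, on paper: the energy of that exchange is the bromo member's reaction energy less the fluoro member's.

The fluoro member's reaction energy shifts by +0.2 kcal/mol between the gas phase and the conductor-like model of acetonitrile; the bromo member's shifts by 0.0 kcal/mol; with its sign, the difference is +8.1 kcal/mol before and +7.9 kcal/mol after the change, 0.2 kcal/mol apart.

Within the class (461 counted pairs from 357 reactions), signs aside, the median is 0.5 kcal/mol for a reaction energy's shift and 0.3 kcal/mol for a difference's change, and 0.8 kcal/mol bounds the change in eight pairs out of ten; ranking is possible in the gas phase for 393 pairs: in the conductor-like model of acetonitrile the ranking comes out the same in 383, opposite in none, too close to call in 10; this pair is part of that count.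

For a pair of the class that was not counted, carry the difference in the gas phase over unchanged; eight times out of ten the difference in the conductor-like model of acetonitrile lies within 0.8 kcal/mol of that; of the 393 ranked pairs the ranking survives in 383; for a single reaction energy the median shift is 0.5 kcal/mol, above the difference's 0.3 kcal/mol yet under two times that; the accuracy of the continuum model is not what these counts test.

For this pair the rule is off by 0.2 kcal/mol, a miss within the 0.8 kcal/mol that covers eight pairs in ten; and the fluoro member keeps the lower reaction energy from the gas phase to the conductor-like model of acetonitrile.

How often such an estimate holds was counted on some computed cases of the class; for further cases it may hold less often.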